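`c1ccc([N+:2](=[CH2:5])[O-:6])cc1.N#C[C:9]#[C:1]C#N>>N#C[C:9]1=[C:1](C#N)[O:6][N:2](c2ccccc2)[CH2:5]1`

`CC(C)(C)[N+:2](=[CH2:5])[O-:6].N#C[C:9]#[C:1]C#N>>CC(C)(C)[N:2]1[CH2:5][C:9](C#N)=[C:1](C#N)[O:6]1`

The pair shown is made of two reactions of a single class: from left to right as drawn, a 1,3-dipolar cycloaddition of a nitrone to an alkyne each time.

The one change between the two structures is the group on N2: a phenyl ring in the phenyl member, a tert-butyl group in the tert-butyl member. On the left-hand side of each reaction stand two separate molecules. One is the nitrone, with a methylene end, C5, double-bonded to N2; N2 carries a positive charge and also holds O6, which carries a negative charge. The other is the same in both members: an alkyne, C9 triple-bonded to C1, with a cyano group on each of those two carbons. On the right-hand side stands one molecule with a ring of five atoms, running N2, C5, C9, C1, O6 and back to N2, and the formal charges are gone. Two bonds form, alike in both members: C5-C9 and O6-C1. Nothing is broken outright as drawn. C5-N2 drops to a single bond, and C9-C1 drops to a double bond. The changed group sits directly on N2 on both sides. On the left, N2 is one end of the double bond to C5, so the group stands on an atom whose bond changes. On the right, the group is attached to the ring at N2, between C5 and O6. It is next to those two atoms, which take up the new bonds, and C9 and C1 lie further off.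

Which member has the lower, that is the more negative, reaction energy is said only for differences above 1.0 kcal/mol; neither the kind of energy nor the level changes: each number is an electronic reaction energy at B3LYP-D3(BJ)/def2-SVP; for both members the reaction energy is taken between the separate, relaxed molecules of the two sides, right-hand side less left-hand side; the structures of reactants and products were optimised once, in the gas phase, and both media use them.

For the reaction energy in the gas phase the calculation returns -51.0 kcal/mol for the phenyl member and -48.0 kcal/mol for the tert-butyl member: a difference of 3.0 kcal/mol, and the phenyl member lies lower.

Taken in a conductor-like polarizable continuum model of toluene, the reaction energy is -50.3 kcal/mol in the phenyl member's case and -47.5 kcal/mol in the tert-butyl member's: the phenyl member is lower in reaction energy by 2.8 kcal/mol.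

The tert-butyl member's reaction energy less the phenyl member's equals the energy of an exchange on paper, in which the tert-butyl member's reaction runs forwards and the phenyl member's backwards.

The shifts from the gas phase to the conductor-like model of toluene are +0.7 kcal/mol (the phenyl member) and +0.5 kcal/mol (the tert-butyl member); the difference between the two changes by 0.2 kcal/mol, from +3.0 kcal/mol to +2.8 kcal/mol.

For 301 pairs from 307 reactions of the class, the median sizes are 2.9 kcal/mol for the shift of a reaction energy and 0.2 kcal/mol for the change of a difference; in eight pairs out of ten the change stays at 0.5 kcal/mol or less; a lower member can be named in the gas phase in 193 pairs: in the conductor-like model of toluene the same member is lower in 183, the other in none, and the call is too close in 10; this pair is part of that count.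

If a further pair from the class is to be judged, take the difference in the conductor-like model of toluene to be its value in the gas phase: within 0.5 kcal/mol of that value eight times out of ten; the ranking is kept in 183 of 193 ranked pairs; one reaction energy alone shifts by 2.9 kcal/mol in the median, at least double the 0.2 kcal/mol of a difference; whether the continuum model is right in itself, these counts do not say.

This pair's own difference changes by 0.2 kcal/mol between the two settings, within the rule's 0.5 kcal/mol; the phenyl member stays the lower member, in the gas phase and in the conductor-like model of toluene.

How often such an estimate holds was counted on some computed cases of the class; for further cases it may hold less often.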